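Which groups sit at the reacting atoms? In the alkene `FC(F)(F)C(F)(F)[CH:5]=[CH2:8]`, C5 carries the pentafluoroethyl group and one hydrogen, while C8 is a methylene end with two hydrogens. In the carbonyl oxide `[CH2:3]=[O+:1][O-:9]`, C3 is also a methylene end; it is joined to O1, which bears the positive formal charge, and O1 is joined to O9, which bears the negative one.

Drawn whole, the reaction is `[CH2:3]=[O+:1][O-:9].FC(F)(F)C(F)(F)[CH:5]=[CH2:8]>>FC(F)(F)C(F)(F)[C@@H:5]1[O:9][O:1][CH2:3][CH2:8]1`.

The step drawn here, read from left to right, is a 1,3-dipolar cycloaddition of a carbonyl oxide to an alkene.

What stands on the product side? One molecule stands there, `FC(F)(F)C(F)(F)[C@@H:5]1[O:9][O:1][CH2:3][CH2:8]1`. Its ring has five atoms, three carbons and two adjacent oxygens, and every atom in it is neutral as drawn.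

Which bonds are new? C3-C8 is a new bond between the two methylene carbons, and O9-C5 is a new bond between the terminal oxygen and the substituted alkene carbon.

What has become of the two double bonds of the reactants? C3-O1 drops to a single bond, and C8-C5 drops to a single bond.

What does each carbon of the new bonds carry in the product? C3 and C8 are each methylene groups of the ring. C5 bears O9, C8, the pentafluoroethyl group and one hydrogen, and it is drawn as a stereocentre.

The comparison is of electronic energies in the gas phase; a reaction energy is the difference between the separate, relaxed molecules of the two sides; both levels are run on one set of geometries, from B3LYP-D3(BJ)/def2-SVP.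

This step's reaction energy reads -64.1 kcal/mol at B3LYP/def2-SVP and -68.6 kcal/mol at B3LYP-D3(BJ)/def2-SVP; that is a shift of -4.5 kcal/mol.

Among the 241 steps counted for this class, shifts run from -6.5 kcal/mol to -4.5 kcal/mol in eight cases of ten, with a median of -5.2 kcal/mol; this step is among those counted and lies at the upper end of that span.

Given a further step of the class, the reaction energy at B3LYP-D3(BJ)/def2-SVP is estimated as the one at B3LYP/def2-SVP less 5.2 kcal/mol, usually to within 1.3 kcal/mol (how far the span above reaches from its median); the margin is on the shift between the two levels alone, not on how accurate either level is.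

For this step the rule yields -64.1 kcal/mol less 5.2 kcal/mol, that is -69.3 kcal/mol, where B3LYP-D3(BJ)/def2-SVP gives -68.6 kcal/mol; 0.7 kcal/mol apart, inside the margin.

How often such an estimate holds was counted on some computed cases of the class; for further cases it may hold less often.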